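When boron and hydrogen add across this alkyne, which of the two new bonds has come further at the transition state?

Let us start from the drawing: `Cc1ccc(C[C:4]#[CH:6])cc1.C1CO[BH:3]O1>>Cc1ccc(C/[CH:4]=[CH:6]/[B:3]2OCCO2)cc1`.

The step drawn here, read from left to right, is a hydroboration of an alkyne by a free monomeric borane, boron and hydrogen adding to one side over four centres.

Here partner A is `[CH:6]#[C:4]Cc1ccc(C)cc1`, which bears C4 and C6, and partner B is `[BH:3]1OCCO1`, which bears B3 and H3.

Compare the two sides atom by atom. C6-B3 forms, C4-H3 forms and B3-H3 breaks, while the triple bond C6-C4 ends as a double bond. C6 is the terminal alkyne carbon and keeps its own hydrogen. C4 carries a methylene group, which is joined to a benzene ring with a methyl group para to it. Partner B is a ring of five atoms. Within it, B3 stands between two oxygens and carries H3.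

That leaves several open questions. How long are the three bonds at the saddle point? How far has each one come? Which partner gives electrons? How high is the climb, and where does the step end?

The optimised saddle point has 1.74 Å for C6-B3 and 1.71 Å for C4-H3 and 1.27 Å for B3-H3 at the transition state. For comparison, the breaking bond starts from B3-H3 measuring 1.20 Å at the reactant end of the path. The new bonds finish with C6-B3 measuring 1.55 Å at the product end of the path and C4-H3 measuring 1.10 Å.

Lengths alone give no common scale for progress, and bond orders supply one: the bond orders are of Wiberg's kind, in the IAO basis and the charges are IAO charges, at B3LYP-D3(BJ)/def2-SVP. In the calculation, C6-B3 stands at 55% of its change in bond order at the transition state, and C4-H3 stands at 17% of its change in bond order. For the breaking bond, B3-H3 stands at 30% of its change in bond order. Of the two new bonds, C6-B3 is further along than C4-H3 at the transition state.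

Where does this place the saddle point between reactant and product? On average the three forming and breaking bonds stand at 34% of their change in bond order at the transition state, and the saddle point is early. Along the path the bonds change in one stage.

Now the electrons. Partner A has given up 0.24 e of charge at the transition state, and partner B has taken up 0.24 e of charge at the transition state.

Next comes the climb. Unless something else is named, barriers are counted from the complex of the two partners and given in electronic energy, in the gas phase, at ωB97M-V/def2-TZVP//B3LYP-D3(BJ)/def2-SVP. The calculation gives a 38.6 kcal/mol barrier in electronic energy above the complex of the two partners at ωB97M-V/def2-TZVP//B3LYP-D3(BJ)/def2-SVP in the gas phase.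

The step closes with a -42.9 kcal/mol reaction energy in electronic energy between the minima at the two ends of the path at ωB97M-V/def2-TZVP//B3LYP-D3(BJ)/def2-SVP in the gas phase.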